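Which bonds are made and broken in `COC(=O)[C:9]1=[C:7](c2ccc([N+](=O)[O-])cc2)[CH2:8][C:6](=[O:2])[CH2:1]1>>COC(=O)[C:9]([C:7](c1ccc([N+](=O)[O-])cc1)=[CH2:8])=[CH2:1].[C-:6]#[O+:2]`, and how high is the barrier of this step?

As drawn, from left to right, this step is a cheletropic loss of carbon monoxide from a cyclic ketone to a diene.

Let us take the bonds in turn. Two bonds break, C8-C6 and C1-C6, and these are the two ring bonds at the carbonyl carbon C6. No bond forms between atoms that are unbonded in the reactant. The other four changes are changes of order between atoms that stay bonded. C8-C7 rises to a double bond. C9-C1 rises to a double bond. C7-C9 drops to a single bond. C6-O2 goes from the double bond of the ketone to the triple bond of carbon monoxide.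

Now look at what the reactant carries. It is a five-membered ring of carbon atoms, which reads C9, C7, C8, C6, C1 as you walk round it. C6 is the ketone carbon and O2 is its oxygen. The two neighbours of C6, C8 and C1, are methylene groups with two hydrogens each and no substituent. C7 and C9 share the one carbon-carbon double bond of the ring. C9 bears the methyl ester group, and C7 bears a phenyl ring with a nitro group in the para position. No bond inside either of these two groups changes.

What is new in the product is an open chain of four carbons, with the ring gone. C8 and C1 are its two methylene ends, and C7 and C9 keep their groups on the two inner carbons of the diene. C6 and O2 stand apart as a separate molecule of carbon monoxide.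

Geometries from B3LYP-D3(BJ)/def2-SVP; on them electronic energies in the gas phase, barriers from the reactant at its lowest located minimum.

The barrier of this step: 52.8 kcal/mol at M06-2X/def2-TZVP; 54.8 kcal/mol at ωB97M-V/def2-TZVP; the move, +2.0 kcal/mol.

For that change the class's median is +2.4 kcal/mol over 378 steps computed alike; eight of ten lie between +2.0 kcal/mol and +2.7 kcal/mol; this step lies at the lower edge of that span.

The barrier at M06-2X/def2-TZVP with the class's median added came within 0.4 kcal/mol of the barrier at ωB97M-V/def2-TZVP in eight of ten or more of these steps: allow for as much on a next step of the class.

For this step the sum is 55.2 kcal/mol and the barrier at ωB97M-V/def2-TZVP 54.8 kcal/mol: 0.4 kcal/mol apart, within the allowance.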